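How far does the barrier of the step below differ from one level of theory to another on one set of geometries?

Start with the two molecules. In `C=C/[CH:3]=[N+:1](/C)[O-:9]`, C3 carries a vinyl group and one hydrogen and is double-bonded to N1. N1 carries a formal positive charge, a methyl group and O9, and O9 carries a formal negative charge. In `CCN(C)[C:2]#[N:7]`, C2 is triple-bonded to N7 and carries an amino nitrogen with one methyl and one ethyl group. The whole step as drawn is `C=C/[CH:3]=[N+:1](/C)[O-:9].CCN(C)[C:2]#[N:7]>>C=C[C@@H:3]1[N:1](C)[O:9][C:2](N(C)CC)=[N:7]1`.

The step drawn here, read from left to right, is a 1,3-dipolar cycloaddition of a nitrone to a cyano group.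

Two bonds form, C3-N7 and O9-C2, so C3 and O9, the two ends of the chain C3, N1, O9, close onto the two atoms of the cyano group. C3-N1 drops to a single bond, and N7-C2, drawn triple in the cyano group, is drawn double in the product. The product `C=C[C@H:3]1[N:7]=[C:2](N(C)CC)[O:9][N:1]1C` holds a ring of five atoms, C3, N1, O9, C2 and N7, with the vinyl group still on C3, the methyl group still on N1 and the amino nitrogen still on C2. It carries no formal charges. At the saddle point, the reacting atoms form a ring of five atoms.

The saddle point and the minima on both sides were optimised at B3LYP-D3(BJ)/def2-SVP, and every other level here is a single point on those geometries. What does each other level do to the barrier? What value does the barrier take at each level, and what is the reaction energy at each?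

Here the level is B3LYP-D3(BJ)/def2-SVP in the gas phase, energies are told in electronic energy and a barrier is measured from the separated molecules, save where something else is named. Take the shifts one level at a time, beginning with the level that shares its functional with the geometry's own. In electronic energy in the gas phase, the change from B3LYP-D3(BJ)/def2-SVP to B3LYP-D3(BJ)/def2-TZVP//B3LYP-D3(BJ)/def2-SVP raises the barrier, counted from the separated molecules, by 5.6 kcal/mol. Then come the two levels of the other functional. In electronic energy in the gas phase, the change from B3LYP-D3(BJ)/def2-SVP to M06-2X/6-311+G(d,p)//B3LYP-D3(BJ)/def2-SVP raises the barrier, counted from the separated molecules, by 3.4 kcal/mol. For the second of these, in electronic energy in the gas phase, the change from B3LYP-D3(BJ)/def2-SVP to M06-2X/6-31G(d)//B3LYP-D3(BJ)/def2-SVP moves the barrier, counted from the separated molecules, by 0.3 kcal/mol: the two values count as about the same.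

The barriers themselves come next, in the same order of levels. With the saddle point and the minima on both sides kept as optimised at B3LYP-D3(BJ)/def2-SVP, the barrier in electronic energy above the separated molecules in the gas phase comes to 9.6 kcal/mol at B3LYP-D3(BJ)/def2-SVP, 15.2 kcal/mol at B3LYP-D3(BJ)/def2-TZVP, 13.0 kcal/mol at M06-2X/6-311+G(d,p) and 9.9 kcal/mol at M06-2X/6-31G(d).

Now the two ends of the step, the separated reactants and the product ring. The calculation assigns them a -28.7 kcal/mol reaction energy between the separate, relaxed molecules of the two sides, in electronic energy at B3LYP-D3(BJ)/def2-SVP in the gas phase. The next level brings a -20.5 kcal/mol reaction energy between the separate, relaxed molecules of the two sides, in electronic energy at B3LYP-D3(BJ)/def2-TZVP//B3LYP-D3(BJ)/def2-SVP in the gas phase. The step then carries a -30.6 kcal/mol reaction energy between the separate, relaxed molecules of the two sides, in electronic energy at M06-2X/6-311+G(d,p)//B3LYP-D3(BJ)/def2-SVP in the gas phase. The remaining level assigns it a -36.7 kcal/mol reaction energy between the separate, relaxed molecules of the two sides, in electronic energy at M06-2X/6-31G(d)//B3LYP-D3(BJ)/def2-SVP in the gas phase.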